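I start with the bonds in the drawing: `FC(F)(F)C1(C(F)(F)F)C[C:5](=[O+:3][O-:1])C1>>FC(F)(F)C1(C(F)(F)F)C[C:5]2(C1)[O:1][O:3]2`. C5-O1 forms. C5-O3 drops to a single bond. I see no bond that has to break. The step drawn here, read from left to right, is a closure of a carbonyl oxide to a dioxirane.

Now I read the structures. In the reactant, O3 carries the formal positive charge and O1 the formal negative charge. O1 is the terminal oxygen, with O3 as its one neighbour. In the product both oxygens are neutral and both are bonded to C5. That gives a ring of one carbon and two oxygens, so the product has a three-membered ring. The rest of the molecule is a four-membered carbon ring with two trifluoromethyl groups on one ring carbon. That carbon stands opposite C5. Neither group takes part in the bond changes as drawn.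

So I have one step and one saddle point. How high is that saddle point? One saddle point can carry several barrier numbers, all of them correct, so I must pin down which number I am quoting. How far does it move when the level of theory changes? How far does it move when a solvent continuum surrounds the molecule?

I fix the convention now: the setting, unless another is named: electronic energy, ωB97M-V/def2-TZVP//B3LYP-D3(BJ)/def2-SVP, the gas phase, with a barrier measured from the reactant at its lowest located minimum. The calculation arrives at a 16.9 kcal/mol barrier at ωB97M-V/def2-TZVP//B3LYP-D3(BJ)/def2-SVP in the gas phase, in electronic energy, above the reactant at its lowest located minimum.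

Next I keep the structures and change the level. What does each level give? In the calculation, one set of structures, the saddle point and the minima on both sides as optimised at B3LYP-D3(BJ)/def2-SVP, gives a barrier in electronic energy above the reactant at its lowest located minimum in the gas phase of 19.6 kcal/mol at B3LYP-D3(BJ)/def2-SVP, 19.4 kcal/mol at M06-2X/6-31G(d), 19.8 kcal/mol at PBE0-D3(BJ)/def2-TZVP, 19.4 kcal/mol at ωB97X-D/6-311+G(d,p) and 16.9 kcal/mol at ωB97M-V/def2-TZVP.

I take the shifts one by one, each against the level that made the geometries. The opening comparison is this: going from B3LYP-D3(BJ)/def2-SVP to M06-2X/6-31G(d)//B3LYP-D3(BJ)/def2-SVP, in electronic energy in the gas phase, moves the barrier, counted from the reactant at its lowest located minimum, by 0.2 kcal/mol: the two values count as about the same. Next, going from B3LYP-D3(BJ)/def2-SVP to PBE0-D3(BJ)/def2-TZVP//B3LYP-D3(BJ)/def2-SVP, in electronic energy in the gas phase, moves the barrier, counted from the reactant at its lowest located minimum, by 0.2 kcal/mol: the two values count as about the same. Then, going from B3LYP-D3(BJ)/def2-SVP to ωB97X-D/6-311+G(d,p)//B3LYP-D3(BJ)/def2-SVP, in electronic energy in the gas phase, moves the barrier, counted from the reactant at its lowest located minimum, by 0.2 kcal/mol: the two values count as about the same.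

The solvent continua come last. I begin with one solvent and two models. At B3LYP-D3(BJ)/def2-SVP, in electronic energy, a conductor-like polarizable continuum model of acetonitrile in place of the gas phase moves the barrier, counted from the reactant at its lowest located minimum, by 0.3 kcal/mol: the two values count as about the same, and at B3LYP-D3(BJ)/def2-SVP, in electronic energy, the SMD (solvation model based on density) continuum model of acetonitrile in place of the gas phase moves the barrier, counted from the reactant at its lowest located minimum, by 0.0 kcal/mol: the two values count as about the same. I move on to the second solvent, again with two models. At B3LYP-D3(BJ)/def2-SVP, in electronic energy, a conductor-like polarizable continuum model of toluene in place of the gas phase moves the barrier, counted from the reactant at its lowest located minimum, by 0.1 kcal/mol: the two values count as about the same, and at B3LYP-D3(BJ)/def2-SVP, in electronic energy, the SMD (solvation model based on density) continuum model of toluene in place of the gas phase moves the barrier, counted from the reactant at its lowest located minimum, by 0.1 kcal/mol: the two values count as about the same.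

Where does the step lead? The closure has a reaction energy of -23.8 kcal/mol at B3LYP-D3(BJ)/def2-SVP in the gas phase, in electronic energy, between the minima at the two ends of the path. It also has a reaction energy of -28.1 kcal/mol at ωB97M-V/def2-TZVP//B3LYP-D3(BJ)/def2-SVP in the gas phase, in electronic energy, between the minima at the two ends of the path.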